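`C/[CH:1]=[NH+:6]/[CH-:2]C.[CH4:5]`

We have two new bonds to make, C2-C5 and C1-H5, and one to break, C5-H5. Our starting molecules are `C/[CH:1]=[NH+:6]/[CH-:2]C` and `[CH4:5]`, and the product is `C[CH2:1][NH:6][CH:2](C)[CH3:5]`. In `C/[CH:1]=[NH+:6]/[CH-:2]C`, N6 carries the formal plus charge, C2 carries the formal minus charge, and N6 is double-bonded to C1. In `[CH4:5]`, which is methane, C5 holds H5 and three further hydrogens. The carbon of methane has to end up on C2, and its hydrogen H5 on C1. C1-N6 drops to a single bond in the same step. In the product both formal charges are gone, and N6 is bonded to C1, C2 and one hydrogen.

All of this passes through one saddle point. There the reacting atoms form a ring of five atoms: C1, N6, C2, C5 and H5. The saddle point and the minima on both sides were optimised at B3LYP-D3(BJ)/def2-SVP, and every other level on our board is a single point on those structures.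

So we have some open questions. How high is this barrier? What does the dispersion term do to it? What happens to the number at each of the other levels?

Our convention for the board: barriers are counted from the separated molecules; unless something else is named they are given in electronic energy, in the gas phase, at B3LYP-D3(BJ)/def2-SVP.

We begin with the dispersion term. At B3LYP-D3(BJ)/def2-SVP, in electronic energy, the D3(BJ) dispersion term lowers the barrier, counted from the separated molecules, by 4.0 kcal/mol. Now we write up the shifts, one level after another. In electronic energy in the gas phase, the change from B3LYP-D3(BJ)/def2-SVP to M06-2X/def2-TZVP//B3LYP-D3(BJ)/def2-SVP raises the barrier, counted from the separated molecules, by 3.2 kcal/mol. Then comes the remaining name on our list. In electronic energy in the gas phase, the change from B3LYP-D3(BJ)/def2-SVP to ωB97M-V/def2-TZVP//B3LYP-D3(BJ)/def2-SVP raises the barrier, counted from the separated molecules, by 1.6 kcal/mol.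

With the shifts on the board, we write the barriers themselves beside them. Keeping the structures of the saddle point and of the minima on both sides as B3LYP-D3(BJ)/def2-SVP gave them, the barrier in electronic energy above the separated molecules in the gas phase is 33.3 kcal/mol at B3LYP-D3(BJ)/def2-SVP, 37.3 kcal/mol at B3LYP/def2-SVP, 36.5 kcal/mol at M06-2X/def2-TZVP and 34.9 kcal/mol at ωB97M-V/def2-TZVP.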